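Which bonds have to be made and broken, atom by atom, in `FC(F)(F)[C:2]1=[C:8](Br)[C@@H:1]2CC[C@H:5]1[C:7]2=[O:4]>>[O+:4]#[C-:7].FC(F)(F)[C:2]1=[CH:5]CC[CH:1]=[C:8]1Br`?

As drawn, from left to right, this step is a cheletropic loss of carbon monoxide from a cyclic ketone to a diene.

The drawing marks two bonds that break, C1-C7 and C5-C7, and no pair of atoms that stand apart on the left is joined on the right. The left side is one molecule, a bicyclic ketone: a six-membered carbon ring spanned by a one-carbon carbonyl bridge. C7 is that bridge carbon, bonded to C1 and C5 and doubly bonded to O4. C1 and C5 each carry one hydrogen, and each is also bonded to a methylene carbon of the two-carbon link between them. C8 carries a bromine atom and C2 carries a trifluoromethyl group, and these two atoms share the double bond of the ketone's ring. The right side is two molecules, carbon monoxide and a six-membered carbon ring with two double bonds. C7 and O4 make up the carbon monoxide, drawn with a triple bond, a formal negative charge on C7 and a formal positive charge on O4. In the ring, C1-C8 rises to a double bond, C2-C5 rises to a double bond, and C8-C2 drops to a single bond.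

The comparison is of electronic energies in the gas phase; a reaction energy is the difference between the separate, relaxed molecules of the two sides; one set of geometries, optimised at B3LYP-D3(BJ)/def2-SVP, serves both levels. At B3LYP-D3(BJ)/def2-SVP this step's reaction energy is 11.3 kcal/mol; at B3LYP-D3(BJ)/def2-TZVP it is 5.2 kcal/mol; the shift is -6.1 kcal/mol. Over 454 counted steps of this class, shifts run from -6.9 kcal/mol to -5.6 kcal/mol in eight cases of ten, with a median of -6.3 kcal/mol; this step is among those counted and lies inside that span. For a further step of this class, take 6.3 kcal/mol off its reaction energy at B3LYP-D3(BJ)/def2-SVP to estimate the one at B3LYP-D3(BJ)/def2-TZVP, allowing 0.7 kcal/mol, that span's farthest reach from its median; what the margin covers is the shift's spread among the counted steps, not the error of either level. Worked on this step, 11.3 kcal/mol less 6.3 kcal/mol makes 5.0 kcal/mol, against 5.2 kcal/mol at B3LYP-D3(BJ)/def2-TZVP; the difference, 0.2 kcal/mol, is inside the margin.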